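`COC(=O)O[C:1]1=[C:9](C(F)(F)F)[C@H:3]2CC[C@@H:8]1[C:4]2=[O:6]>>COC(=O)O[C:1]1=[CH:8]CC[CH:3]=[C:9]1C(F)(F)F.[C-:4]#[O+:6]`

`CCC[C:1]1=[C:9](C(F)(F)F)[C@H:3]2CC[C@@H:8]1[C:4]2=[O:6]>>CCC[C:1]1=[CH:8]CC[CH:3]=[C:9]1C(F)(F)F.[C-:4]#[O+:6]`

The two reactions drawn here belong to one class: read from left to right, each is a cheletropic loss of carbon monoxide from a cyclic ketone to a diene.

One thing separates the two structures: the group on C1. The methoxycarbonyloxy member carries a methyl carbonate there, joined to C1 through oxygen, and the propyl member carries a straight three-carbon chain, joined through its methylene end. The rest of the drawing is shared.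

Each molecule is a bridged bicyclic ketone. A six-membered carbon ring runs from C1 to C9, on to C3, through two methylene carbons to C8 and back to C1, with a double bond between C1 and C9. The carbonyl carbon C4 spans this ring as a one-atom bridge between C3 and C8, and it carries O6. C9 bears a trifluoromethyl group in both members.

In both reactions two bonds break, C3-C4 and C8-C4, and C4 comes away with O6 as carbon monoxide. Within the six-membered ring, C3-C9 rises to a double bond, C1-C8 rises to a double bond, and C9-C1 drops to a single bond; outside it, C4-O6 rises to a triple bond.

The changed group stands on C1, and no bond to C1 breaks. C1 is bonded to C8, one of the two atoms that loses its bond to C4, which places the group next to a reacting atom. The other product of each member is a cyclohexadiene that still holds the group on C1 and the trifluoromethyl group on C9.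

Each structure is the one optimised at B3LYP-D3(BJ)/def2-SVP, whatever the level of its energy; a barrier means, for both members, the height above the reactant at its lowest located minimum; the kind of energy and the medium stay the same throughout: electronic energy, in the gas phase; gaps of 1.0 kcal/mol or less are left uncalled.

For the methoxycarbonyloxy member the barrier at B3LYP/def2-SVP is 36.7 kcal/mol, for the propyl member it is 35.5 kcal/mol; between the two lies a gap of 1.2 kcal/mol, the propyl member being the lower.

The methoxycarbonyloxy member comes to a barrier of 35.4 kcal/mol at B3LYP-D3(BJ)/def2-SVP, the propyl member to one of 35.7 kcal/mol; at 0.3 kcal/mol apart the two are too close to call.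

The methoxycarbonyloxy member's barrier moves by -1.3 kcal/mol from B3LYP/def2-SVP to B3LYP-D3(BJ)/def2-SVP, the propyl member's by +0.2 kcal/mol; the gap between the two, counted as the propyl member's barrier less the methoxycarbonyloxy member's, changes from -1.2 kcal/mol to +0.3 kcal/mol, by 1.5 kcal/mol.

Across 320 counted pairs of 264 reactions in this class, a gap moves by 0.3 kcal/mol in the median where a barrier moves by 1.0 kcal/mol (sizes alone), and by 0.6 kcal/mol or less in eight pairs of ten; of the 129 pairs whose gap is called at B3LYP/def2-SVP, the order is kept at B3LYP-D3(BJ)/def2-SVP by 110, turned round by none and too close to call for 19; this pair is one of those counted.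

Where a further pair of the class comes in, the gap at B3LYP-D3(BJ)/def2-SVP is usually found within 0.6 kcal/mol of the gap at B3LYP/def2-SVP; a barrier by itself moves by 1.0 kcal/mol in the median, at least twice as far as a gap (0.3 kcal/mol); these numbers are on the change of level alone, not on how true either level is.

The gap of this pair moves by 1.5 kcal/mol, which lies beyond the 0.6 kcal/mol of eight in ten; the pair's order, called at B3LYP/def2-SVP, comes too close to call at B3LYP-D3(BJ)/def2-SVP.

How often such an estimate holds was counted on some computed cases of the class; for further cases it may hold less often.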